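Which bonds are made and broken in `Fc1cc(F)cc(/[CH:5]=[CH:7]/[O:1][CH2:6][CH:4]=[CH2:9])c1>>Fc1cc(F)cc([C@H:5]([CH2:9][CH:4]=[CH2:6])[CH:7]=[O:1])c1`, and how high is the barrier of this step?

C5-C9 has to be made and O1-C6 has to be broken. In the reactant, C5 bears the difluorophenyl ring and is double-bonded to C7. C7 bears O1, O1 bears the methylene carbon C6, C6 is joined to C4, and C4 is double-bonded to the terminal methylene carbon C9. The six atoms thus run as one unbroken chain, C5, C7, O1, C6, C4, C9, with a double bond at each end and the carbon-oxygen single bond O1-C6 in the middle. The new bond joins the two ends of this chain, and the bond in its middle breaks.

Valence fixes the rest. C5 bonded to C9 keeps a single bond to C7, so C5-C7 drops to a single bond. O1 freed from C6 takes a second bond to C7, so C7-O1 rises to a double bond. At the other end, C9 is bonded to C5, so C4-C9 drops to a single bond. C6 freed from O1 takes a second bond to C4, so C6-C4 rises to a double bond.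

The count balances: two double bonds and one single bond go in, and two double bonds and one single bond come out. No atom enters or leaves, and the product is an isomer of the reactant. It is an aldehyde with C7 as the carbonyl carbon and a terminal alkene at C4 and C6. The difluorophenyl ring stays on C5, which now carries four different groups and is a stereocentre, drawn with one configuration.

At the saddle point the reacting atoms C5, C7, O1, C6, C4 and C9 form a ring of six atoms, in the shape of a boat. How high is the barrier to this saddle point?

No structure was relaxed in a solvent: each number there rests on single points at the gas-phase geometries and is set against the gas phase; energies are electronic, at B3LYP-D3(BJ)/def2-SVP, the barrier counted from the minimum at the reactant end of the path; 0.5 kcal/mol or less counts as about the same.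

In the calculation the step has a barrier of 29.7 kcal/mol in the gas phase.

The conductor-like model lowers the barrier by 1.1 kcal/mol in acetonitrile and lowers it by 0.5 kcal/mol in toluene: the second counts as about the same as in the gas phase.

SMD lowers the barrier by 0.7 kcal/mol in acetonitrile and lowers it by 0.4 kcal/mol in toluene: the second counts as about the same as in the gas phase.

Which of the two continuum models is used, the conductor-like one or SMD, moves the barrier by no more than 0.5 kcal/mol for either solvent.

By charge is meant the IAO charge.

The labelled atoms are the atoms of the chain as drawn, C5, C7, O1, C6, C4 and C9, and at them C5-C9 forms, O1-C6 breaks, C7-O1 and C6-C4 rise to double bonds, and C5-C7 and C4-C9 drop to single bonds.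

The labelled atoms bear 0.20 e more charge, whatever its sign, at the transition state than at the reactant end of the path.

In every 100 steps computed alike whose labelled atoms bear over 0.10 e more charge, signs aside, at the transition state, acetonitrile in the conductor-like model lowers the barrier in 64, raises it in 16 and leaves it about the same in 20: this step belongs to the 64 with the lower barrier; in SMD acetonitrile lowers this step's barrier.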